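`C1COC(/[CH:2]=[S+:7]/[O-:9])O1.FC(F)(F)[C:4]#[C:3]C(F)(F)F`

How high is the barrier of this step, when one saddle point seems to carry several numbers?

Start with the ring of five atoms in which the bonds change, C2, S7, O9, C3 and C4, and find them in the reaction as drawn: `C1COC(/[CH:2]=[S+:7]/[O-:9])O1.FC(F)(F)[C:4]#[C:3]C(F)(F)F>>FC(F)(F)[C:4]1=[C:3](C(F)(F)F)[O:9][S:7][C@@H:2]1C1OCCO1`. As drawn, from left to right, this step is a 1,3-dipolar cycloaddition of a sulfine (a thiocarbonyl oxide) to an alkyne.

On the left, C2 carries one hydrogen and a saturated ring with two oxygens. It is double-bonded to S7, which bears a formal plus charge and holds O9, which bears a formal minus charge. In the other partner, C3 and C4 are joined by a triple bond, and each carries a trifluoromethyl group. On the right, C2-C4 is a new bond and O9-C3 is a new bond. C2-S7 drops to a single bond, C4-C3 is a double bond in the new ring, and the formal charges are gone.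

Now the open questions. How high does the saddle point lie? Above which starting point is it counted? What happens to the number when the energy comes from another method on the same geometries?

Every energy needs a convention, and ours runs like this: what follows is electronic energy at ωB97M-V/def2-TZVP on geometries from B3LYP-D3(BJ)/def2-SVP in the gas phase wherever nothing else is named, with each barrier counted from the separated molecules. On that convention, the step has a barrier of 13.6 kcal/mol in electronic energy above the separated molecules at ωB97M-V/def2-TZVP//B3LYP-D3(BJ)/def2-SVP in the gas phase.

The same saddle point also has a barrier of 18.7 kcal/mol in electronic energy above the complex of the two partners at ωB97M-V/def2-TZVP//B3LYP-D3(BJ)/def2-SVP in the gas phase.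

How far apart do the two zeros lie at the level that produced the geometries? Counted from the complex of the two partners the barrier in electronic energy at B3LYP-D3(BJ)/def2-SVP in the gas phase is 8.4 kcal/mol higher than counted from the separated molecules. Keep basis-set superposition in mind: with a double-zeta basis, partners that sit close use each other's basis functions, so the complex and the saddle point both come out a few kcal/mol too low relative to the separated molecules.

Next, keep the structures fixed and change only the way the energy is worked out. What does each method make of this saddle point? On the geometries optimised at B3LYP-D3(BJ)/def2-SVP, the saddle point's and those of the minima on both sides, the barrier in electronic energy above the separated molecules in the gas phase comes to 3.3 kcal/mol at B3LYP-D3(BJ)/def2-SVP, 3.7 kcal/mol at B3LYP-D3(BJ)/6-31G(d), 12.6 kcal/mol at B3LYP-D3(BJ)/def2-TZVP, 17.5 kcal/mol at ωB97X-D/def2-TZVP and 13.6 kcal/mol at ωB97M-V/def2-TZVP.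

Each entry can then be held against the level that produced the geometries. Take them one at a time. Set against B3LYP-D3(BJ)/def2-SVP, B3LYP-D3(BJ)/6-31G(d)//B3LYP-D3(BJ)/def2-SVP moves the barrier, counted from the separated molecules, by 0.3 kcal/mol, which counts as about the same, both in electronic energy in the gas phase. Going on, set against B3LYP-D3(BJ)/def2-SVP, B3LYP-D3(BJ)/def2-TZVP//B3LYP-D3(BJ)/def2-SVP raises the barrier, counted from the separated molecules, by 9.3 kcal/mol, both in electronic energy in the gas phase. Finally, set against B3LYP-D3(BJ)/def2-SVP, ωB97X-D/def2-TZVP//B3LYP-D3(BJ)/def2-SVP raises the barrier, counted from the separated molecules, by 14.1 kcal/mol, both in electronic energy in the gas phase.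

Where does the step lead? The path ends in `FC(F)(F)[C:3]1=[C:4](C(F)(F)F)[C@@H:2](C2OCCO2)[S:7][O:9]1`, a five-membered ring in which S7 is bonded to C2 and to O9.

The step has a -58.6 kcal/mol reaction energy in electronic energy between the minima at the two ends of the path at ωB97M-V/def2-TZVP//B3LYP-D3(BJ)/def2-SVP in the gas phase.

The same path has a -68.1 kcal/mol reaction energy in electronic energy between the minima at the two ends of the path at B3LYP-D3(BJ)/def2-SVP in the gas phase.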